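In `CC(=O)OC[CH2:8][S:2][S@:1](C(C)(C)C)=[O:6]>>CC(=O)OC[CH:8]=[S:2].CC(C)(C)[S:1][OH:6]` the bonds to make and break are H8-O6, which forms, and H8-C8 and S2-S1, which break. The step drawn here, read from left to right, is a syn elimination of a thiosulfinate over five centres, giving a thiocarbonyl compound and a sulfenic acid. The left side is one molecule, built on a two-carbon chain. One end of the chain carries the oxygen of an acetate ester. The other end is C8, which holds two hydrogens, H8 among them, and the sulfur S2. S2 is joined to S1 and to nothing else beyond C8. S1 holds O6, drawn as a double bond, and a tert-butyl group, and it is drawn with a defined configuration. H8 passes from C8 to O6. C8-S2 rises to a double bond and S1-O6 drops to a single bond. At the transition state H8, C8, S2, S1 and O6 form a ring of five atoms. The right side is two separate molecules. One is the thiocarbonyl compound, a thioaldehyde, in which C8 bears a single hydrogen and the methylene group that leads to the acetate. The other is the sulfenic acid, in which S1 holds the tert-butyl group and O6, and O6 holds the former H8.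

The two levels differ in how the energy is computed, not in the structures: the geometries are those of B3LYP-D3(BJ)/def2-SVP; a reaction energy is the difference between the separate, relaxed molecules of the two sides; the energies are electronic, in the gas phase. The reaction energy of this step is 23.1 kcal/mol at B3LYP-D3(BJ)/def2-SVP, 24.3 kcal/mol at ωB97M-V/def2-TZVP: a shift of +1.2 kcal/mol. Over 96 counted steps of this class, the same change of level shifts the reaction energy by +4.5 kcal/mol in the median, by +2.8 kcal/mol to +6.2 kcal/mol in eight of ten; this step is among those counted and lies under that span. With a further step of this class in hand, add 4.5 kcal/mol to the value at B3LYP-D3(BJ)/def2-SVP, and the result estimates that step's reaction energy at ωB97M-V/def2-TZVP, with a margin of 1.7 kcal/mol, that span's farthest reach from its median; the margin is on the shift between the two levels alone, not on how accurate either level is. This step by the rule: 23.1 kcal/mol plus 4.5 kcal/mol comes to 27.6 kcal/mol; at ωB97M-V/def2-TZVP the calculation gives 24.3 kcal/mol, a gap of 3.3 kcal/mol, outside the margin; if the 4.5 kcal/mol is left out, the gap comes to 1.2 kcal/mol, which is less: this step fares better without the rule.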